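In `N#Cc1cccc(-c2cc[c:1](-[c:7]3[n:9][o:2][c:8](=O)[o:6]3)cn2)c1>>N#Cc1cccc(-c2cc[c:1]([N:9]=[C:7]=[O:6])cn2)c1.O=[C:8]=[O:2]`, one bond has to be made, C1-N9, and three have to be broken, C1-C7, N9-O2 and C8-O6. The step drawn here, read from left to right, is a loss of carbon dioxide from a dioxazolone to an isocyanate (the Lossen type). The reactant `N#Cc1cccc(-c2cc[c:1](-[c:7]3[n:9][o:2][c:8](=O)[o:6]3)cn2)c1` is a chain of three rings: a benzene ring bearing a cyano group, a central pyridine ring, and a terminal five-membered dioxazolone ring. C1 is a pyridine carbon, separated from the pyridine nitrogen by one ring carbon and para to the carbon that bears the benzene ring. C7 is the dioxazolone carbon attached to C1, and its two ring neighbours are N9 and O6. N9 carries O2 as its other ring neighbour and bears no further group. C8 closes the ring between O2 and O6, and it also carries a carbonyl oxygen outside the ring. On the product side stand two separate molecules. The isocyanate `N#Cc1cccc(-c2cc[c:1]([N:9]=[C:7]=[O:6])cn2)c1` has C1 bonded to N9: C1 passes from C7 to N9, and the new chain runs from the pyridine ring through N9 and C7 to O6. C7-O6 rises to a double bond. The second product, `O=[C:8]=[O:2]`, is carbon dioxide, made up of C8, O2 and the former carbonyl oxygen. O2-C8 rises to a double bond. The ring atoms divide between the two products: C7, N9 and O6 belong to the isocyanate, C8 and O2 to carbon dioxide. All energies are electronic energies in the gas phase; one set of geometries, optimised at B3LYP-D3(BJ)/def2-SVP, serves both levels; by reaction energy is meant the difference between the separate, relaxed molecules of the two sides. This step's reaction energy is -42.1 kcal/mol at B3LYP-D3(BJ)/def2-SVP and -38.9 kcal/mol at ωB97M-V/def2-TZVP: a shift of +3.2 kcal/mol. In this class, with 256 steps counted, the median shift is +3.1 kcal/mol, with eight of ten between +2.8 kcal/mol and +3.5 kcal/mol; this step is among those counted and lies inside that span. For a further step of this class, add 3.1 kcal/mol to its reaction energy at B3LYP-D3(BJ)/def2-SVP to estimate the one at ωB97M-V/def2-TZVP, with a margin of 0.4 kcal/mol, as far as that span reaches from the median; what the margin covers is the shift's spread among the counted steps, not the error of either level. For this step the rule yields -42.1 kcal/mol plus 3.1 kcal/mol, that is -39.0 kcal/mol, against -38.9 kcal/mol at ωB97M-V/def2-TZVP, 0.1 kcal/mol away, inside the margin.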